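`CCO[C:2]1=[CH:6][CH:5]=[CH:3][C:8](C)(C)[S:9]1>>CCO[C:2](/[CH:6]=[CH:5]\[CH:3]=[C:8](C)C)=[S:9]`

`C[C:8]1(C)[CH:3]=[CH:5][CH:6]=[C:2](c2ccc(Cl)cc2)[S:9]1>>C[C:8](C)=[CH:3]/[CH:5]=[CH:6]\[C:2](c1ccc(Cl)cc1)=[S:9]`

Taken from left to right as drawn, each of the two reactions is a six-electron ring opening of a 2H-thiopyran, in which the bond from sulfur to the saturated ring carbon breaks, to an open-chain thiocarbonyl compound with a cis middle double bond.

Both reactions share the same core. On the left-hand side of each stands a six-membered ring of one sulfur and five carbons, and its saturated carbon carries two methyl groups. Reading round that ring from sulfur, the atoms are S9, C2, C6, C5, C3 and C8, and C8 is bonded back to S9. The double bonds on this side are C6-C2 and C3-C5. On the right-hand side of each stands an open chain, with the thiocarbonyl sulfur S9 at one end and the two methyl groups on C8 at the other.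

The same bond changes apply to both reactions. S9-C8 breaks. S9-C2 rises to a double bond, and so do C8-C3 and C5-C6. C3-C5 and C6-C2 each drop to a single bond.

The one group that is changed sits on C2. In the ethoxy member, C2 carries an ethoxy group, attached through its oxygen. In the 4-chlorophenyl member, C2 carries a 4-chlorophenyl group, attached through a benzene ring carbon, with the chlorine at the para position of that ring. On the left-hand side and on the right-hand side alike, the group stands directly on C2, an atom whose bonds change, and C2 is bonded to S9, one end of the bond that breaks.

Gas phase and electronic energy are common to the four reaction energies; lower means further towards the negative; at 1.0 kcal/mol or less apart, two reaction energies are too close to call; either member's reaction energy is a difference between the reactant and the product, each at its lowest located minimum: right-hand side less left-hand side; structures are not part of the comparison: reactants and products are those optimised at B3LYP-D3(BJ)/def2-SVP for both levels.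

Taken at B3LYP-D3(BJ)/def2-SVP, the reaction energy is -1.3 kcal/mol in the ethoxy member's case and 13.6 kcal/mol in the 4-chlorophenyl member's: the ethoxy member is lower in reaction energy by 14.9 kcal/mol.

The ethoxy member's reaction energy at B3LYP-D3(BJ)/def2-TZVP amounts to -0.9 kcal/mol, the 4-chlorophenyl member's to 12.8 kcal/mol: a difference of 13.7 kcal/mol, and the ethoxy member lies lower.

The difference, the 4-chlorophenyl member's reaction energy less the ethoxy member's, is what a formal exchange would cost or give: the 4-chlorophenyl member's reaction forwards together with the ethoxy member's backwards.

As the level changes, the ethoxy member's reaction energy shifts by +0.4 kcal/mol, the 4-chlorophenyl member's by -0.8 kcal/mol; the difference was +14.9 kcal/mol and becomes +13.7 kcal/mol: a change of 1.2 kcal/mol.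

For this class the count runs over 263 pairs, which draw on 242 reactions: 0.4 kcal/mol is the median size of a difference's change, 0.6 kcal/mol that of a reaction energy's shift; in eight pairs out of ten the change is 0.7 kcal/mol or less; a lower member can be named at B3LYP-D3(BJ)/def2-SVP in 222 pairs: at B3LYP-D3(BJ)/def2-TZVP the same member is lower in 216, the other in none, and the call is too close in 6; this pair was itself counted for the class.

In the case of one more pair from this class, the difference at B3LYP-D3(BJ)/def2-SVP serves as the estimate at B3LYP-D3(BJ)/def2-TZVP, to within 0.7 kcal/mol eight times out of ten; in 216 of the 222 ranked pairs the lower member stays the same; for a single reaction energy the median shift is 0.6 kcal/mol: above a difference's 0.4 kcal/mol, yet under twice that; the 0.7 kcal/mol reflects how the differences scatter, not how accurate either level is.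

Held against that rule, this pair's difference changes by 1.2 kcal/mol, outside the rule's 0.7 kcal/mol; and the ethoxy member keeps the lower reaction energy from B3LYP-D3(BJ)/def2-SVP to B3LYP-D3(BJ)/def2-TZVP.

How often such an estimate holds was counted on some computed cases of the class; for further cases it may hold less often.

B3LYP-D3(BJ)/def2-TZVP puts the reaction energies too low: on the same geometries ωB97M-V/def2-TZVP gives +5.5 kcal/mol for the ethoxy member and +19.0 kcal/mol for the 4-chlorophenyl member. In electronic energy the step for the ethoxy member is therefore uphill, not downhill.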